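The ethoxycarbonyl member: `CCOC(=O)/[C:1]([CH:9]=[CH2:6])=[CH:10]/[CH:2]=[CH:8]\[CH3:5]>>CCOC(=O)[C:1](=[CH:9]/[CH3:6])/[CH:10]=[CH:2]\[CH:8]=[CH2:5]`

The fluoro member: `F/[C:1]([CH:9]=[CH2:6])=[CH:10]/[CH:2]=[CH:8]\[CH3:5]>>F[C:1](=[CH:9]/[CH3:6])/[CH:10]=[CH:2]\[CH:8]=[CH2:5]`

Taken from left to right as drawn, the one reaction is a [1,7]-sigmatropic hydrogen shift and so is the other.

In both the ethoxycarbonyl member and the fluoro member the same seven carbon atoms stand in one row: C6, C9, C1, C10, C2, C8, C5. On the left-hand side of each reaction this row is a triene with double bonds C9-C6, C10-C1 and C8-C2; C6 is a methylene end, and C5 is a methyl end that carries H5. On the right-hand side the row is again a triene, now with C6 as the methyl end and C5 as the methylene end. The right-hand side has the H5-C6 bond, which the left-hand side lacks, and the H5-C5 bond is gone. C5-C8, C2-C10 and C1-C9 each rises to a double bond; C8-C2, C10-C1 and C9-C6 each drops to a single bond. The one group that is changed sits on C1: the ethoxycarbonyl member carries an ethoxycarbonyl group there, joined through its carbonyl carbon, and the fluoro member a fluorine atom. On both sides of each reaction that group stands directly on C1, an atom whose two bonds within the row change, two bonds from C6 and four bonds from C5.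

A reaction energy is, for both members, the difference between the reactant and the product, each at its lowest located minimum, left-hand side subtracted from right-hand side; neither the kind of energy nor the medium changes: each number is an electronic reaction energy in the gas phase; lower means more negative or less positive, and a lower member is named only where the two differ by more than 1.0 kcal/mol; the structures of reactants and products were optimised once, at B3LYP-D3(BJ)/def2-SVP, and both levels use them. At B3LYP-D3(BJ)/def2-SVP the ethoxycarbonyl member shows a reaction energy of 0.6 kcal/mol, the fluoro member one of 0.9 kcal/mol: too close to call, the difference being 0.3 kcal/mol. For the reaction energy at ωB97M-V/def2-TZVP the calculation returns -2.1 kcal/mol for the ethoxycarbonyl member and 1.4 kcal/mol for the fluoro member: a difference of 3.5 kcal/mol, and the ethoxycarbonyl member lies lower. The fluoro member's reaction energy less the ethoxycarbonyl member's equals the energy of an exchange on paper, in which the fluoro member's reaction runs forwards and the ethoxycarbonyl member's backwards. The ethoxycarbonyl member's reaction energy shifts by -2.7 kcal/mol between B3LYP-D3(BJ)/def2-SVP and ωB97M-V/def2-TZVP; the fluoro member's shifts by +0.5 kcal/mol; the difference reads +0.3 kcal/mol at B3LYP-D3(BJ)/def2-SVP and +3.5 kcal/mol at ωB97M-V/def2-TZVP and so changes by 3.2 kcal/mol. For this class the count runs over 164 pairs, which draw on 66 reactions: 1.2 kcal/mol is the median size of a difference's change, 0.7 kcal/mol that of a reaction energy's shift; in eight pairs out of ten the change is 2.3 kcal/mol or less; for the 96 pairs that can be ranked at B3LYP-D3(BJ)/def2-SVP, the ranking at ωB97M-V/def2-TZVP is the same in 80, reversed in none and too close to call in 16; this pair was itself counted. For one more pair from the class, the difference at ωB97M-V/def2-TZVP can be put equal to the one at B3LYP-D3(BJ)/def2-SVP, a rule that is off by 2.3 kcal/mol or less eight times out of ten; the ranking is kept in 80 of 96 ranked pairs; for a single reaction energy the median shift, 0.7 kcal/mol, is not above the 1.2 kcal/mol by which a difference changes; agreement between the two settings is counted; the accuracy of either level is a separate matter. Held against that rule, this pair's difference changes by 3.2 kcal/mol, outside the rule's 2.3 kcal/mol; and a ranking is possible at ωB97M-V/def2-TZVP (the ethoxycarbonyl member lower) but not at B3LYP-D3(BJ)/def2-SVP.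

How often such an estimate holds was counted on some computed cases of the class; for further cases it may hold less often.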